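Notes to self, one formate ester. The forecaster saw the structures, the bonds that change, the level and the medium, and it saw no number from the calculation: no barrier, no length, no bond order.

The step as drawn: `COC(OC)[CH2:2][CH2:1][O:3][CH:7]=[O:6]>>COC(OC)[CH:2]=[CH2:1].[O:3]=[CH:7][OH:6]`. As drawn, from left to right, this step is an ester pyrolysis (syn elimination of an acid from a carboxylic or carbonic ester).

Reading the structures: C1 is a methylene carbon bonded to O3, and O3 is the ester oxygen of the formate group, whose carbon C7 carries the carbonyl oxygen O6. C2 is the neighbouring carbon in the chain. It bears H2, and it is also bonded to the carbon with the two methoxy groups. Going from left to right, H2-O6 forms; H2-C2 and C1-O3 break. C2-C1 rises to a double bond, O3-C7 rises to a double bond and C7-O6 drops to a single bond. What leaves is formic acid, `O=CO`, beside the alkene `C=CC(OC)OC`, which keeps both methoxy groups.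

The forecaster pictured a single cyclic shift through a ring of six atoms: C1, C2, H2, O6, C7 and O3. It reasoned that the dimethoxymethyl group on C2 should lower the barrier slightly, through the inductive effect of its oxygens and the substitution at C2. The forecaster argued that this group would do less than an aryl or vinyl group, since it would offer no conjugation. The forecaster expected a barrier somewhat under the range of simple alkyl ester eliminations. For the hydrogen in transit it expected a stretched H2-C2 and a forming H2-O6 at the transition state, with H2-O6 the shorter of the two. The forecaster concluded that the transition state would be central.

Now the saddle point. The calculation locates it with a single imaginary frequency of 1425i cm-1. Of the stretching of the three forming and breaking bonds in the imaginary mode, H2-O6 makes up 50%; of the stretching of the three forming and breaking bonds in the imaginary mode, H2-C2 makes up 49%. For the remaining bond, of the stretching of the three forming and breaking bonds in the imaginary mode, C1-O3 makes up 1%. The four atoms around the new double bond are set with an angle H2-C2-C1-O3 of 8° at the transition state.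

Lengths, starting from the carbon that gives up the hydrogen. The chain begins with an H2-C2 distance of 1.10 Å at the reactant end of the path, and the saddle point has an H2-C2 distance of 1.33 Å at the transition state. The forecast of 1.35 Å for H2-C2 is 0.02 Å longer than the calculated value and counts as a hit.

On the oxygen side of H2, the end of the path carries an H2-O6 distance of 0.98 Å at the product end of the path, and the saddle point carries an H2-O6 distance of 1.28 Å at the transition state. The forecast of 1.25 Å for H2-O6 is 0.03 Å shorter than the calculated value and counts as a hit.

The bond to the ester oxygen shows a C1-O3 distance of 1.44 Å at the reactant end of the path, then a C1-O3 distance of 1.98 Å at the transition state.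

A note on terms before going on: by bond order is meant the Wiberg bond order in the IAO basis, by charge the IAO charge, at B3LYP-D3(BJ)/def2-SVP. At the saddle point the forming and breaking bonds stand at an H2-C2 bond order of 0.44 at the transition state, an H2-O6 bond order of 0.38 and a C1-O3 bond order of 0.38. Elsewhere in the ring there is a C2-C1 bond order of 1.36, an O3-C7 bond order of 1.50 and a C7-O6 bond order of 1.43. The bond order of H2-C2 at the transition state, 0.44, is larger than that of C1-O3, 0.38.

Now the progress of each bond. H2-O6 stands at 48% of its change in bond order at the transition state, H2-C2 stands at 54% of its change in bond order, and C1-O3 stands at 59% of its change in bond order. C1-O3 and H2-C2 are about equally far along at the transition state. The three forming and breaking bonds have made 54% of their change in bond order on average at the transition state, with a synchronicity of 0.95 at the transition state. Along the path the bonds change in one stage. The blind forecast that the transition state would be central holds: this is a central transition state.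

Energies come at the end of these notes, and they need their convention: barriers are counted from the reactant at its lowest located minimum; unless something else is named they are given in electronic energy, in the gas phase, at ωB97M-V/def2-TZVP//B3LYP-D3(BJ)/def2-SVP. The step as a whole carries an 18.7 kcal/mol reaction energy in electronic energy between the separate, relaxed molecules of the two sides at ωB97M-V/def2-TZVP//B3LYP-D3(BJ)/def2-SVP in the gas phase.

Continuum solvent next. Going from the gas phase to the SMD (solvation model based on density) continuum model of acetonitrile at B3LYP-D3(BJ)/def2-SVP, in electronic energy, moves the barrier, counted from the reactant at its lowest located minimum, by 0.7 kcal/mol, which counts as about the same. Going from the gas phase to the SMD (solvation model based on density) continuum model of toluene at B3LYP-D3(BJ)/def2-SVP, in electronic energy, moves the barrier, counted from the reactant at its lowest located minimum, by 0.5 kcal/mol, which counts as about the same.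

Last, the barrier itself. With the saddle point and the minima on both sides kept as optimised at B3LYP-D3(BJ)/def2-SVP, the barrier in electronic energy above the reactant at its lowest located minimum in the gas phase comes to 47.6 kcal/mol at B3LYP-D3(BJ)/def2-SVP, 49.8 kcal/mol at B3LYP-D3(BJ)/6-31G(d), 46.7 kcal/mol at B3LYP-D3(BJ)/def2-TZVP, 52.3 kcal/mol at ωB97X-D/def2-SVP and 51.5 kcal/mol at ωB97M-V/def2-TZVP. The blind forecast of 44.0 kcal/mol for the barrier in electronic energy above the reactant at its lowest located minimum at ωB97M-V/def2-TZVP//B3LYP-D3(BJ)/def2-SVP in the gas phase lies 7.5 kcal/mol under the calculated value.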